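The ring in which the bonds change is the ring of the reactant, a hydroxy-substituted oxetane, which splits into vinyl alcohol and formaldehyde: `O[CH:3]1[O:4][CH2:9][CH2:1]1>>O[CH:3]=[CH2:1].[O:4]=[CH2:9]`.

The steps of one class all share one pattern of changing bonds between the same elements; in this step a carbon-carbon bond breaks, a carbon-oxygen bond breaks, a carbon-carbon single bond becomes a double bond and a carbon-oxygen single bond becomes a double bond; the members are steps that start from one molecule, taken from two public data sets and computed anew. The sorting looks at the changing bonds and at which of them share an atom, at nothing beyond in the molecule; the members hold up to 9 non-hydrogen atoms.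

What does the reactant hold? Its ring runs from C3 to O4, from O4 to C9, from C9 to C1 and from C1 back to C3, all by single bonds. O4 is the one oxygen in the ring and bears no further group. C3 carries a hydroxyl group and one hydrogen beside its ring bonds to O4 and C1. C9 and C1 are methylene carbons, each with two hydrogens.

Which bonds are lost? C9-C1 breaks. C3-O4 breaks. These two bonds stand opposite each other in the ring and share no atom, and the ring opens into two fragments.

What is new in them? C3-C1 rises to a double bond. The fragment of C3 and C1 is vinyl alcohol, `[CH2:1]=[CH:3]O`, where C3 bears the hydroxyl group and one hydrogen and C1 is a methylene end. C9-O4 rises to a double bond. The fragment of C9 and O4 is formaldehyde, `[CH2:9]=[O:4]`, a carbonyl group with two hydrogens on C9.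

Measured from the minimum at the reactant end of the path, the two barriers share one level, B3LYP-D3(BJ)/def2-SVP in the gas phase, which also gave geometries and harmonic frequencies; in this class one molecule passes through the saddle point. Zero-point energy is what a molecule's vibrations keep at absolute zero; a barrier takes in its change from starting point to saddle point. In electronic energy the barrier is 55.7 kcal/mol, with zero-point energy 52.6 kcal/mol: this step's correction comes to -3.1 kcal/mol. In the 90 steps counted for this class the median correction is -3.1 kcal/mol, four in five from -4.0 kcal/mol to -2.4 kcal/mol; this step's correction lies inside that range. A margin of 0.9 kcal/mol around the electronic barrier less 3.1 kcal/mol took in at least four in five of these steps: keep it for a further step. Here: 55.7 kcal/mol less 3.1 kcal/mol leaves 52.6 kcal/mol, against 52.6 kcal/mol computed: 0.0 kcal/mol apart, inside the margin.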